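`[CH2:8]=[N+:4]=[N-:1].CC(C)[C:5]1=[CH:9]CCC1`

What does exchanging the isopropyl group on C5 for a 1,3-dioxolan-2-yl group do to the addition of diazomethane across the double bond of a cyclopentene?

The varied group sits directly on C5, an alkene carbon that receives a new bond, while its neighbour C9 carries a hydrogen. The isopropyl member is drawn as `[CH2:8]=[N+:4]=[N-:1].CC(C)[C:5]1=[CH:9]CCC1>>CC(C)[C@:5]12CCC[C@H:9]1[CH2:8][N:4]=[N:1]2`, and the 1,3-dioxolan-2-yl member as `[CH2:8]=[N+:4]=[N-:1].C1C[CH:9]=[C:5](C2OCCO2)C1>>C1C[C@@H:9]2[CH2:8][N:4]=[N:1][C@:5]2(C2OCCO2)C1`. In both, C8-C9 and N1-C5 form, and C8-N4 and C9-C5 each drop to a single bond.

The forecaster reasoned that diazomethane would act as a nucleophilic dipole. It thought that the isopropyl group would raise the alkene orbitals and would slow attack by the dipole. The forecaster argued that the two oxygen atoms on the acetal carbon would pull electron density out of the double bond and would lower its empty orbital. It also thought that the acetal ring would stand less in the way of the approaching nitrogen than the two methyl groups of isopropyl. The forecaster concluded that the 1,3-dioxolan-2-yl member would have the lower barrier, and it guessed the size of the gap.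

For the energies, the level is ωB97M-V/def2-TZVP//B3LYP-D3(BJ)/def2-SVP in the gas phase, the energies are given in electronic energy and a barrier is counted from the separated molecules, unless something else is named. The blind forecast that the 1,3-dioxolan-2-yl member would have the lower barrier holds: the barrier in electronic energy above the separated molecules at ωB97M-V/def2-TZVP//B3LYP-D3(BJ)/def2-SVP in the gas phase for the isopropyl member, 18.2 kcal/mol, is higher than that for the 1,3-dioxolan-2-yl member, 14.7 kcal/mol. As for the size of the gap, the blind forecast of 1.5 kcal/mol for the gap by which the 1,3-dioxolan-2-yl member would lie below the other, both barriers taken in electronic energy above the separated molecules at ωB97M-V/def2-TZVP//B3LYP-D3(BJ)/def2-SVP in the gas phase, came out 2.0 kcal/mol too small, which counts as a hit. In the calculation, the barrier in electronic energy above the separated molecules at ωB97M-V/def2-TZVP//B3LYP-D3(BJ)/def2-SVP in the gas phase of the isopropyl member lies 3.5 kcal/mol above that of the 1,3-dioxolan-2-yl member.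

Now the transition states. The varied group stands on C5. The bond to ask about is N1-C5, which ends on that atom, and then C8-C9 at the other alkene carbon. For how far each bond has come, the bond orders are of Wiberg's kind, in the IAO basis, at B3LYP-D3(BJ)/def2-SVP. The two members are about the same in the mean share of their change in bond order that the two forming bonds have made, the share of its change in bond order that C8-C9 has made, the share of its change in bond order that N1-C5 has made and the synchronicity, all at the transition state. Along the path, the transition state is early in both members.

At the end of the step stand the fused products `CC(C)[C@]12CCC[C@H]1CN=N2` and `C1C[C@@H]2CN=N[C@]2(C2OCCO2)C1`, and here the reaction energy in electronic energy between the separate, relaxed molecules of the two sides at ωB97M-V/def2-TZVP//B3LYP-D3(BJ)/def2-SVP in the gas phase for the isopropyl member, -41.9 kcal/mol, is higher than that for the 1,3-dioxolan-2-yl member, -43.6 kcal/mol. Finally, the barrier in electronic energy above the separated molecules at B3LYP-D3(BJ)/def2-SVP in the gas phase for the 1,3-dioxolan-2-yl member, 10.8 kcal/mol, is lower than that for the isopropyl member, 13.9 kcal/mol.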